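At the reactant end of the path no bond has started to change, and the two molecules are still the ones on the left of `Br[C:2]#[N+:1][O-:7].C/[CH:5]=[CH:3]\CO>>C[C@H:5]1[O:7][N:1]=[C:2](Br)[C@H:3]1CO`. The step drawn here, read from left to right, is a 1,3-dipolar cycloaddition of a nitrile oxide to an alkene.

Take the nitrile oxide on the left. Its chain has three reacting atoms in a row: C2, N1 and O7. C2 carries a bromine atom and is joined to N1 by a triple bond. N1 bears a formal positive charge, and O7, at the end of the chain, bears a formal negative charge. The bromine is the one substituent on this molecule.

The alkene brings two reacting atoms, C3 and C5, joined by a double bond. C5 carries a methyl group and one hydrogen. C3 carries a hydroxymethyl group and one hydrogen. As drawn, these two groups stand cis on the double bond. The hydroxyl oxygen sits one carbon away from C3, and none of its bonds changes in the drawn reaction.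

Now the bench chemist's question of what joins to what. The carbon of the nitrile oxide goes to the alkene carbon with the hydroxymethyl group: C2-C3 forms. The oxygen goes to the alkene carbon with the methyl group: O7-C5 forms. These are the two new bonds, and nothing breaks outright as drawn. In the same step, C2-N1 drops to a double bond and C3-C5 drops to a single bond. The formal charges on N1 and O7 are gone from the product.

At the saddle point the reacting atoms form a ring of five atoms. In the product, C5, O7, N1, C2 and C3 make up a closed ring. The bromine stays on C2, now doubly bonded to N1. The methyl group stays on C5 and the hydroxymethyl group on C3, and both of these ring carbons are drawn as stereocentres.

How far a bond has come means the share that it has made of its change in Wiberg bond order between the path's two ends; energies are electronic, at B3LYP-D3(BJ)/def2-SVP, in the gas phase, counted from the complex of the two partners. The barrier comes to 11.9 kcal/mol, the reaction energy to -45.0 kcal/mol. The saddle point in numbers: C2-C3 2.31 Å (bond order 0.25) and O7-C5 2.37 Å (bond order 0.19). On the mean the two forming bonds have come 23% of their way at the saddle point; the 1,461 steps of its class computed alike show a median of 26%, eight of ten between 21% and 31%: this step lies inside that span. Up to a reaction energy of -34.6 kcal/mol, their median, these steps make up the more downhill half, with saddle points at a median of 24%; the other half at 29%: in this class the bonds have come less far at the saddle points of the more downhill steps; this step is of the more downhill half. From class to class: of the 87 classes computed alike, the third whose median reaction energies are the most downhill (-107.9 kcal/mol to -31.5 kcal/mol) has its classes' saddle points at a median of 27%, the middle third 39%, the third at the uphill end (-9.5 kcal/mol to +39.7 kcal/mol) 51%; this step's class, at -34.6 kcal/mol, is of the first third; for related steps textbooks know this direction, the more downhill the earlier the saddle point, as the Hammond postulate. Eight of ten or more of the steps of this step's class keep within 5 points of its median; allow for as much on a next step of the class; less far the more downhill that next step is. For steps of this kind the more reliable ωB97M-V/def2-TZVP puts the reaction energy about 10 kcal/mol lower than B3LYP-D3(BJ)/def2-SVP does, which would make it about -55 kcal/mol for this step. At ωB97M-V/def2-TZVP the median reaction energy for this step's class would be about -45 kcal/mol in place of -34.6 kcal/mol.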